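`[CH2:4]1[CH2:1][N:8]([C@H:2](C)CCNC(c2c(C)cc(Cl)nc2C)=O)[CH2:7][CH2:6][CH:3]1[N:5](Cc1cscc1)C(N(C)C)=O`

A: The part that moves is the ring C1-C4-C3-C6-C7-N8 in this molecule: `[CH2:4]1[CH2:1][N:8]([C@H:2](C)CCNC(c2c(C)cc(Cl)nc2C)=O)[CH2:7][CH2:6][CH:3]1[N:5](Cc1cscc1)C(N(C)C)=O`. C3 carries N5 of the urea with its thienylmethyl arm, and N8 carries the branched carbon C2, whose chain ends in the pyridine amide.

B: What happens to that ring?

A: What happens here is a piperidine ring passing out of its chair.

B: Which chair is the start?

A: The chair is the one in which N5 on C3 is equatorial and C2 on N8 is equatorial.

B: Where do the geometries and energies come from?

A: The source of coordinates and energies is a neural network potential, OrbMol v2.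

B: The forecaster saw only the drawing and the motion, and reasoned that a relaxed chair with both large groups equatorial had no axial strain to release, so leaving it would cost close to the full price for a ring of this kind. That price lay in eclipsing along C1-C4, C4-C3, C3-C6 and C6-C7 as the saddle point was crossed. N8 was thought to help a little, as it could flatten or invert, and its shorter bonds to carbon and softer torsions would bring the saddle point down somewhat compared with cyclohexane. In the boat-like form, the forecaster judged, the groups at C3 and N8 could take pseudo-equatorial positions and avoid a severe flagpole clash, though not completely. C2 and N5 would both add gauche strain, and the thienylmethyl arm and carbonyl group on N5 would have to turn away from the ring hydrogens, which was taken to lift the end state a little, partly offset by the flexible side chain. The amide hydrogen on the chain was thought able to reach the urea oxygen or N8 in either form, so that contact was left to cancel.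

A: What path does the calculation trace?

B: A chair stands at the start and a boat-like form at the end.

A: What stands behind the source?

B: The potential was trained to match ωB97M-V in def2-TZVPD.

A: How does the ring's shape run along the path?

B: At the saddle point the ring's puckering amplitude comes to 0.58 Å; it is 0.58 Å in the chair and 0.70 Å in the boat-like form. The sum of the three bond angles at N8 moves from about 340° through 341° at the saddle to about 345°.

A: On what footing do the energies stand?

B: Gas-phase electronic energy is meant, counted from the starting minimum. The computation gives a saddle point 8.8 kcal/mol above the start. The barrier belongs to one initial conformer.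

A: How did the forecast of the barrier fare?

B: The guess for the barrier, 11.0 kcal/mol, proved 2.2 kcal/mol too high.

A: And the end of the step?

B: The step ends 5.8 kcal/mol above its start. The forecast of 6.0 kcal/mol for the end minus the start lay 0.2 kcal/mol too high. That leaves 3.0 kcal/mol for the reverse step.

A: What lies past the boat-like form?

B: The other chair lies beyond this step and was not computed.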